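`CN/[N:5]=[NH+:9]\[CH2-:8].C[CH:4](C)C`

Methyl groups sit at both ends of this drawing: one on the amino nitrogen next to N5, and three on C4 of the alkane partner: `CN/[N:5]=[NH+:9]\[CH2-:8].C[CH:4](C)C>>CN[NH:5][NH:9][CH2:8][C:4](C)(C)C`. A class here gathers steps in which the same bonds change; in this step a carbon-carbon bond forms, a hydrogen-nitrogen bond forms, a carbon-hydrogen bond breaks and a nitrogen-nitrogen double bond becomes a single bond; its fellow members are steps that start from two molecules, from a public data set, recomputed here. In the steps of one class the same bonds change and the same ones share an atom; the members have at most 9 non-hydrogen atoms.

The nitrogen partner, `[CH2-:8]/[NH+:9]=[N:5]\NC`, is a chain of three nitrogens, capped by a methyl group at one end and by the methylene carbon C8 at the other. N5 is the middle nitrogen of that chain; it bears no hydrogen and carries a double bond to N9. N9 bears one hydrogen and a formal plus charge, and its neighbour C8 bears two hydrogens and a formal minus charge. The other partner is isobutane, `C[CH:4](C)C`, in which the tertiary carbon C4 bears the lone hydrogen H4. Two new bonds are needed: C4-C8 forms, joining the tertiary carbon to the methylene end, and N5-H4 forms, placing that hydrogen on nitrogen. C4-H4 breaks, and N5-N9 drops to a single bond. At the saddle point the reacting atoms C4, C8, N9, N5 and H4 form a ring of five atoms. In the product, `CN[NH:5][NH:9][CH2:8][C:4](C)(C)C`, C4 is a quaternary carbon, C8 is a methylene group linking C4 to N9, and N5 bears the former H4; neither C8 nor N9 carries a formal charge.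

B3LYP-D3(BJ)/def2-SVP for energies, geometries and harmonic frequencies alike, ideal gases at 298.15 K and 1 atm each; in this class two molecules meet at the saddle point, and barriers count from the separated molecules. Zero-point energy, thermal enthalpy and entropy all change on the way up; the first two changes, and minus the temperature times the third, make the electronic barrier a free energy of activation. This step has an electronic barrier of 46.4 kcal/mol; in free energy it stands at 55.7 kcal/mol: a correction of +9.3 kcal/mol. Taken alone the entropy term amounts to +11.4 kcal/mol; joining two freely moving molecules into one unit at the saddle point trades translation and rotation for vibration. The class is counted over 36 steps: their median correction is +9.2 kcal/mol, and four in five of them fall between +8.4 kcal/mol and +10.7 kcal/mol; the step told here lies inside that range. A margin of 1.5 kcal/mol around the electronic barrier plus 9.2 kcal/mol took in at least four in five of these steps: keep it for a further step. Tried on this step: 46.4 kcal/mol and 9.2 kcal/mol add up to 55.6 kcal/mol; the calculation gives 55.7 kcal/mol: 0.1 kcal/mol off, inside the margin.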